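The forecaster could see the two drawn structures, the list of bonds that change, and the method and medium to be used. It could see no number from the calculation. The reactant is `[H]/[N:5]=[c:1]1\cc[nH][n:2]1[CH3:8]` and the product is `c1c[c:1]([NH:5][CH3:8])[n:2][nH]1`. In the reactant the methyl carbon C8 sits on the ring nitrogen N2, and the neighbouring ring carbon C1 carries an exocyclic nitrogen, N5, drawn with a double bond to C1. In the product the methyl group sits on N5. Between the two pictures C8-N2 breaks and C8-N5 forms. The four reacting atoms C8, N2, C1 and N5 make up a ring of four at the saddle point.

The forecaster reasoned that the methyl carbon would have to bridge both nitrogens at once. It thought that a methyl group should migrate poorly in such a shift, because the carbon would have to become roughly trigonal with weak overlap to each nitrogen. The forecaster argued that the ring nitrogens would steady the charge left as the methyl group departs, and it expected this to take something off the barrier. The forecaster expected both partial bonds to be stretched and close to equal in length. It reasoned that the bridged arrangement should be symmetric enough for a central transition state.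

Now to what the calculation gives, geometry before energy. In the reactant it has C8-N2 at 1.44 Å in the reactant as the data set optimised it, and on the other side it has C8-N5 at 1.44 Å in the product as the data set optimised it. The saddle point shows C8-N2 at 2.11 Å and C8-N5 at 2.20 Å at the transition state. The vibrational analysis there gives a single imaginary frequency of 713i cm-1.

Lengths say one thing about a partial bond and bond orders another. A word on terms: by bond order is meant the Wiberg bond order in the IAO basis, by charge the IAO charge, at B3LYP-D3(BJ)/def2-SVP on the data set's geometries. The calculation finds C8-N2 with a bond order of 0.41 at the transition state and C8-N5 with a bond order of 0.47. The two bonds from C1 to its nitrogens come out as N5-C1 with a bond order of 1.38 and C1-N2 with a bond order of 1.34. On how far the methyl transfer has come: C8-N2 stands at 59% of its change in bond order, and C8-N5 stands at 45% of its change in bond order. As an average, the two forming and breaking bonds have made 52% of their change in bond order on average. The charges can be set side by side as well. The reactant has -0.10 e on N2 in the reactant as the data set optimised it, and the saddle point has -0.24 e on N2 at the transition state. On the methyl carbon the calculation puts -0.28 e on C8 in the reactant as the data set optimised it, against -0.25 e on C8 at the transition state.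

The remaining question is what this four-membered arrangement costs. On conventions: energies are given in enthalpy at ωB97X-D3/def2-TZVP in the gas phase, unless something else is named, and a barrier is counted from the reactant as the data set optimised it. Bond orders, charges and any energy named at B3LYP-D3(BJ)/def2-SVP are ours, on the geometries of the data set of Grambow, Pattanaik and Green; the energies at ωB97X-D3/def2-TZVP are that set's own; it checked that the motion of the imaginary mode fits the bonds that change, and it reports no path followed down from the saddle point. The data set lists this step in the opposite direction: the side told here as the reactant is the one that it lists as the product, and the barrier told here is counted from the data set's own energies of the saddle point and of that side. For the methyl shift the calculation gives a 73.3 kcal/mol barrier in enthalpy at ωB97X-D3/def2-TZVP in the gas phase (above the reactant as the data set optimised it). The balance of the two sides is a -18.0 kcal/mol reaction energy in enthalpy at ωB97X-D3/def2-TZVP in the gas phase (between the two sides as the data set optimised them). For the way back the calculation gives a reverse barrier in enthalpy at ωB97X-D3/def2-TZVP in the gas phase (above the product as the data set optimised it) that comes to 91.3 kcal/mol.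

That leaves the verdicts, item by item. On the breaking bond: the blind forecast of 2.05 Å for C8-N2 at the transition state is 0.06 Å shorter than the calculated value and counts as a hit. On the forming bond: the forecast of 2.10 Å for C8-N5 is 0.10 Å shorter than the calculated value and counts as a hit. On the position of the saddle point: the blind forecast that the transition state would be central holds: the saddle point is central. On the barrier: the blind forecast of 55.0 kcal/mol for the barrier in enthalpy at ωB97X-D3/def2-TZVP in the gas phase (above the reactant as the data set optimised it) lies 18.3 kcal/mol under the calculated value.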